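At the reactant end of the path, before any bond has started to change, there is a single neutral molecule, and its reaction is drawn in full: `COC(OC)[C:7](=[CH2:4])[CH2:9][S@@:3](C)=[O:8]>>COC(OC)[C:7]([CH2:4][O:8][S:3]C)=[CH2:9]`. The step drawn here, read from left to right, is a [2,3]-sigmatropic rearrangement of an allylic sulfoxide or selenoxide (the Mislow-Evans type).

What is the reactant? It is a sulfoxide. The sulfur S3 carries a double bond to the oxygen O8, a methyl group and the methylene carbon C9. C9 is joined to C7, and C7 carries a double bond to the terminal methylene carbon C4. The three carbons C9, C7 and C4 make up the allyl unit, and it is attached to sulfur through C9. S3 is drawn with a defined configuration.

What is the product? It is an isomer of the reactant, a sulfenate ester. The methyl group still sits on S3, and S3 is now bound to O8, which is bound to C4. C4 is a methylene carbon joined to C7, and C7 carries a double bond to C9, now the terminal methylene carbon. The allyl unit is therefore attached through its other end, and through oxygen. S3 has two neighbours in this structure, and no configuration is drawn there.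

Which bonds change? C4-O8 forms. C9-S3 breaks. Three further bonds keep their atoms and change their order. C7-C9 rises to a double bond, C4-C7 drops to a single bond, and S3-O8 drops to a single bond.

What shape do the reacting atoms take? At the saddle point C4, C7, C9, S3 and O8 form a ring of five atoms. Neither the reactant nor the product holds a ring as drawn.

What do the reacting atoms bear? C7 carries the one large substituent of the chain, a dimethyl acetal: a carbon with one hydrogen and two methoxy groups. This group stands on C7 at both ends of the path, and its own bonds are not among those that change. C4 and C9 each bear two hydrogens and nothing else beyond the atoms of the ring. S3 bears the methyl group, and O8 bears no further group.

A bond's progress is the share made of its change in Wiberg bond order from end to end of the path; the energies, electronic, in the gas phase, at B3LYP-D3(BJ)/def2-SVP, count from the minimum at the reactant end of the path. The barrier comes to 12.7 kcal/mol, the reaction energy to -6.8 kcal/mol. At the saddle point C4-O8 measures 2.05 Å (bond order 0.38) and C9-S3 measures 2.52 Å (bond order 0.34). There the two forming and breaking bonds have come 48% of their way on the mean; in its class, 43 steps computed alike, the median is 45% and eight of ten lie between 39% and 48%: this step lies at the upper edge of that span, within a point of its end. Halved at the median of their reaction energies, -10.6 kcal/mol, these steps show a median of 42% at the saddle points of the more downhill half and of 47% in the other half: in this class the bonds have come less far at the saddle points of the more downhill steps; this step is of the less downhill half. Three classes computed alike, in the order of their median reaction energies, each with that median and with the median of how far the bonds have come at its saddle points: 333 steps of the kind an intramolecular Diels-Alder reaction: -36.3 kcal/mol, 35%; this step's own class, 43 steps: -10.6 kcal/mol, 45%; 697 steps of the kind an electrocyclic ring opening of a cyclobutenone to a vinylketene: -1.1 kcal/mol, 59%. A next step of this step's class has 6 points to allow for around the class's median: eight of ten or more of its steps keep within that; less far the more downhill that next step is. A basis as small as def2-SVP describes oxidised sulfur poorly. With the geometries unchanged, a better level, ωB97M-V/def2-TZVP, gives this step a barrier of 25.1 kcal/mol and a reaction energy of +1.7 kcal/mol. At ωB97M-V/def2-TZVP the median reaction energy for this step's class would be about -2 kcal/mol in place of -10.6 kcal/mol. By experiment, the equilibrium between an allylic sulfoxide and its sulfenate usually lies on the side of the sulfoxide.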